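The bonds to be made in `C[CH:2]=[N+:6]=[N-:7].Fc1ccccc1C[C:4]#[CH:3]>>C[C@H:2]1[N:6]=[N:7][CH:3]=[C:4]1Cc1ccccc1F` are C2-C4 and N7-C3, and none breaks outright. The step drawn here, read from left to right, is a 1,3-dipolar cycloaddition of a diazo compound to an alkyne. In the diazo compound `C[CH:2]=[N+:6]=[N-:7]`, a chain runs from C2 through N6 to N7: C2 carries a methyl group and one hydrogen, N6 bears the formal positive charge, and the terminal N7 bears the formal negative charge. The alkyne `[CH:3]#[C:4]Cc1ccccc1F` is terminal: C3 carries one hydrogen, and C4 carries a methylene group linked to a benzene ring, with fluorine on the ring carbon next to the point of attachment. C2-N6 drops to a single bond, and the triple bond C4-C3 drops to a double bond. In the product `C[C@H:2]1[N:6]=[N:7][CH:3]=[C:4]1Cc1ccccc1F`, C2, N6, N7, C3 and C4 make up a new five-membered ring free of formal charges: C2 is a stereocentre bearing the methyl group, its hydrogen, N6 and C4; C3 bears N7 and its hydrogen; and C4 bears C2 and the methylene group. Geometries from B3LYP-D3(BJ)/def2-SVP; on them electronic energies in the gas phase, barriers from the complex of the two partners. Between B3LYP-D3(BJ)/def2-SVP and B3LYP-D3(BJ)/def2-TZVP this step's barrier moves by +1.1 kcal/mol: from 16.6 kcal/mol to 17.7 kcal/mol. The 54 steps of its class computed alike show +0.7 kcal/mol in the median for that change, eight of ten between 0.0 kcal/mol and +1.2 kcal/mol: this step lies inside that span. For a next step computed alike expect the barrier at B3LYP-D3(BJ)/def2-TZVP within 0.7 kcal/mol of its barrier at B3LYP-D3(BJ)/def2-SVP plus the class's median: in eight of ten cases or more a counted step stayed within the allowance. This step's own barriers, 16.6 kcal/mol at B3LYP-D3(BJ)/def2-SVP and 17.7 kcal/mol at B3LYP-D3(BJ)/def2-TZVP, differ by 1.1 kcal/mol; with the median added the sum reads 17.3 kcal/mol and misses by 0.4 kcal/mol: within the allowance. This step is one of the 54 steps counted.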